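The forecaster saw the structures and the bonds that change. It saw no number of the calculation. The reaction as drawn is `C[C:2]#[N+:9][CH2-:3].C[C:6]#[C:1]c1cccc(Cl)c1>>C[C:2]1=[N:9][CH2:3][C:6](C)=[C:1]1c1cccc(Cl)c1`. The step drawn here, read from left to right, is a 1,3-dipolar cycloaddition of a nitrile ylide to an alkyne. Partner A is `[CH2-:3][N+:9]#[C:2]C`, which bears C2, C3 and N9, and partner B is `C[C:6]#[C:1]c1cccc(Cl)c1`, which bears C1 and C6.

What must happen to the atoms? Two bonds form, C2-C1 and C3-C6. In partner A, C2 carries a methyl group, and C3 is the methylene end. N9 stands between them on both sides of the arrow. In partner B, C6 carries a methyl group and C1 carries the aryl ring, with the chlorine on that ring. C1-C6 is drawn triple on the left and double on the right. The product is drawn with a five-membered ring that holds the nitrogen. In that ring C2 is double bonded to N9, and C3 is a methylene group bonded to N9.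

How high should the barrier be? The forecaster reasoned that a nitrile ylide ranked among the most reactive dipoles. It expected a low barrier and a strongly exothermic reaction.

How should the transition state look? The forecaster concluded that a low barrier and a large release of energy would place it early.

And the two forming bonds? The forecaster expected them to be quite unequal at the transition state. It reasoned that C3 would be the nucleophilic end of the dipole, probably mistakenly, since in a simple nitrile ylide that end is usually the nitrile carbon, here C2. It judged that C6 would be the more electrophilic alkyne carbon because the aryl group should polarise the triple bond. The same group should stabilise developing charge on C1. C3-C6 should therefore be well advanced at the transition state, while C2-C1 should trail it. The forecaster thought that the methyl on C2 and the aryl on C1 would add reluctance to that bond. C3-C6 was expected to be the shorter of the two distances, and C2-C1 was expected to be the longer.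

What does the calculation give for the energies? Energies are given in electronic energy with zero-point energy at ωB97M-V/def2-TZVP//B3LYP-D3(BJ)/def2-SVP in the gas phase, unless something else is named, and a barrier is counted from the separated molecules. The path runs in one stage. Between the two ends of the path lies a reaction energy of -89.6 kcal/mol in electronic energy with zero-point energy between the separate, relaxed molecules of the two sides at ωB97M-V/def2-TZVP//B3LYP-D3(BJ)/def2-SVP in the gas phase. The barrier comes as two figures. The first figure is a 5.8 kcal/mol barrier in electronic energy above the separated molecules at B3LYP-D3(BJ)/def2-SVP in the gas phase. The second figure is a 9.4 kcal/mol barrier in electronic energy with zero-point energy above the separated molecules at ωB97M-V/def2-TZVP//B3LYP-D3(BJ)/def2-SVP in the gas phase. The blind forecast of 7.0 kcal/mol for the barrier in electronic energy with zero-point energy above the separated molecules at ωB97M-V/def2-TZVP//B3LYP-D3(BJ)/def2-SVP in the gas phase came out 2.4 kcal/mol too low.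

Where do the two forming bonds stand at the saddle point? The optimised structure has C2-C1 at 2.48 Å at the transition state. The forecast of 2.60 Å for C2-C1 came out 0.12 Å too long, which counts as a hit. The second forming bond comes in with C3-C6 at 2.46 Å. The forecast of 2.25 Å for C3-C6 came out 0.21 Å too short. C2-C1 at the transition state, 2.48 Å, and C3-C6, 2.46 Å, are about the same. At the other end of the path, the finished ring has C2-C1 at 1.49 Å at the product end of the path and C3-C6 at 1.51 Å.

What does it cost to bring the partners into that shape? The electronic distortion energy of partner B at B3LYP-D3(BJ)/def2-SVP in the gas phase, 7.1 kcal/mol, is smaller than that of partner A, 11.5 kcal/mol. The two distorted partners then meet with an electronic interaction energy of -12.7 kcal/mol between the two distorted partners at the transition state at B3LYP-D3(BJ)/def2-SVP in the gas phase.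

Which orbitals face each other across the forming bonds? Partner A offers the HOMO of partner A at -5.3 eV at B3LYP-D3(BJ)/def2-SVP and the LUMO of partner A at -0.1 eV at B3LYP-D3(BJ)/def2-SVP. Partner B offers the HOMO of partner B at -6.4 eV at B3LYP-D3(BJ)/def2-SVP and the LUMO of partner B at -1.1 eV at B3LYP-D3(BJ)/def2-SVP. The gap from the HOMO of partner B to the LUMO of partner A at B3LYP-D3(BJ)/def2-SVP, 6.3 eV, is larger than the gap from the HOMO of partner A to the LUMO of partner B at B3LYP-D3(BJ)/def2-SVP, 4.2 eV.

How far have the bonds come at the saddle point? Bond orders are Wiberg bond orders in the IAO basis, at B3LYP-D3(BJ)/def2-SVP. For the new bonds, the bond order of C3-C6 at the transition state, 0.22, is larger than that of C2-C1, 0.16. The bonds already present in the partners show a C1-C6 bond order of 2.52 at the transition state and a C3-N9 bond order of 1.41. C2-C1 has made 15% of its change in bond order, and C3-C6 has made 22% of its change in bond order. The pair has a synchronicity of 0.82 at the transition state. On average the two forming bonds stand at 18% of their change in bond order at the transition state. The blind forecast that the transition state would be early holds: this is an early transition state.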